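What changes between the two sides of the step `CC/[N:8]=[CH:5]/[CH:4]=[CH:9]\[O:7][SiH:1](C)C>>CC[N:8](/[CH:5]=[CH:4]\[CH:9]=[O:7])[SiH:1](C)C`, atom by atom?

On the left, O7 carries a dimethylsilyl group, whose silicon Si1 bears two methyl groups and one hydrogen, and O7 stands on C9, which has a double bond to C4. At the other end of the molecule, N8 carries an ethyl group and has a double bond to C5. The left-hand molecule is an imine and a silyl enol ether in one open chain.

As drawn, from left to right, this step is a 1,5-shift of a silyl group from oxygen to nitrogen.

The chain between the two ends runs N8, C5, C4, C9, O7: five atoms, with a nitrogen at one end and an oxygen at the other. The new bond on the product side is N8-Si1, and the bond that is gone is O7-Si1. Within the chain, C5-C4 rises to a double bond and C9-O7 rises to a double bond, while N8-C5 drops to a single bond and C4-C9 drops to a single bond. The right-hand molecule is an enamine whose nitrogen N8 bears the dimethylsilyl group and the ethyl group, and C9 with O7 is now an aldehyde group at the end of the chain. Each side holds one neutral molecule, and the two are isomers.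

Both reaction energies are differences between the reactant and the product, each at its lowest located minimum, product side less reactant side; energies, geometries and harmonic frequencies alike come from B3LYP-D3(BJ)/def2-SVP, gas phase; throughout this class one molecule becomes another; 298.15 K, every species an ideal gas at 1 atm. This step's reaction energy: -1.6 kcal/mol in electronic energy, 0.2 kcal/mol in free energy; the correction is +1.8 kcal/mol. By itself the entropy term is +1.2 kcal/mol: no molecule is gained or lost, so little free motion is traded for vibration or back; the rest of the correction, +0.6 kcal/mol, is zero-point energy and thermal enthalpy. Class aside, over 14,077 computed steps in which one molecule becomes another, none larger than 26 non-hydrogen atoms, the middle one of the corrections is 0.0 kcal/mol; four in five stay between -1.7 kcal/mol and +2.8 kcal/mol; for any such step of a class not counted here the electronic reaction energy stands as the estimate; margin 2.8 kcal/mol. +1.4 kcal/mol is the median correction of 66 counted steps of this one class; four in five of them lie from +0.3 kcal/mol to +2.5 kcal/mol; this step lies inside that range. With the class known, add 1.4 kcal/mol to a further step's electronic reaction energy to get the one in free energy, with a margin of 1.1 kcal/mol, as far as that range reaches from the median; the two margins come from how far the corrections scatter; the error of the level itself is in neither. Here the rule by the count of molecules leaves -1.6 kcal/mol as it stands, and the calculation gives 0.2 kcal/mol: a gap of 1.8 kcal/mol, inside that rule's margin of 2.8 kcal/mol. With the class known, -1.6 kcal/mol plus 1.4 kcal/mol comes to -0.2 kcal/mol, which leaves 0.4 kcal/mol to the computed 0.2 kcal/mol, inside the class's margin of 1.1 kcal/mol; of the two the class's rule lands nearer.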